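Given `[CH2:4]=[NH+:5][CH2-:1].CC(=O)N[CH:6]=[CH2:9]>>CC(=O)N[C@H:6]1[CH2:1][NH:5][CH2:4][CH2:9]1`, how high is the barrier, and what does the transition state look like?

The forecaster reasoned that a formally negative carbon bonded to a positively charged nitrogen would make the three-atom unit of C1, N5 and C4 highly reactive. Before following that thought further, let us read the drawing. As drawn, from left to right, this step is a 1,3-dipolar cycloaddition of an azomethine ylide to an alkene. Partner A is `[CH2:4]=[NH+:5][CH2-:1]`, which bears C1, C4 and N5, and partner B is `[CH2:9]=[CH:6]NC(C)=O`, which bears C6 and C9. In partner A, N5 stands between C1 and C4, and it is drawn with a double bond to C4. In partner B, C6 carries the nitrogen of the acetamido group, and C9 is a bare terminal carbon. Two bonds form, C4-C9 and C1-C6, and the product is a five-membered ring that holds N5. C4-N5 and C9-C6 each drop to a single bond.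

Now back to the forecast. The forecaster judged that such a unit should add to almost any alkene with ease, and it reasoned its way from there to an estimate of the barrier above the complex of the two partners. The forecaster assumed that the two ends of partner A were equivalent, so partner B alone would set any difference between the forming bonds. It reasoned that C6 would be the encumbered end of the alkene. It expected the bond to the open terminal carbon to be the more advanced one, so C4-C9 would be the shorter of the two and C1-C6 would lag behind. The forecaster concluded that a ready and strongly exothermic addition should pass through an early transition state with long forming bonds.

Now we can turn to the calculation. Here the level is ωB97M-V/def2-TZVP//B3LYP-D3(BJ)/def2-SVP in the gas phase, energies are told in electronic energy and a barrier is measured from the complex of the two partners, save where something else is named. The path has a single stage, and the saddle point carries a single imaginary frequency of 285i cm-1.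

How high is the climb? In the calculation, level after level on the same structures (the saddle point and the minima on both sides, from B3LYP-D3(BJ)/def2-SVP), the barrier in electronic energy above the complex of the two partners in the gas phase reads 4.9 kcal/mol at B3LYP-D3(BJ)/def2-SVP, 3.5 kcal/mol at B3LYP-D3(BJ)/6-31G(d), 5.8 kcal/mol at B3LYP-D3(BJ)/def2-TZVP, 3.4 kcal/mol at M06-2X/6-31G(d) and 5.9 kcal/mol at ωB97M-V/def2-TZVP. The blind forecast of 9.0 kcal/mol for the barrier in electronic energy above the complex of the two partners at ωB97M-V/def2-TZVP//B3LYP-D3(BJ)/def2-SVP in the gas phase lies 3.1 kcal/mol over the calculated value. The step as a whole comes with a reaction energy of -65.7 kcal/mol in electronic energy between the minima at the two ends of the path at ωB97M-V/def2-TZVP//B3LYP-D3(BJ)/def2-SVP in the gas phase.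

Take the two new bonds one at a time. The optimised saddle point has C4-C9 at 2.44 Å at the transition state. The forecast of 2.20 Å for C4-C9 is 0.24 Å shorter than the calculated value. Turning to the other new bond, the same structure has C1-C6 at 2.53 Å. The forecast of 2.40 Å for C1-C6 is 0.13 Å shorter than the calculated value and counts as a hit. The finished ring has C4-C9 at 1.55 Å at the product end of the path and C1-C6 at 1.56 Å.

Which filled orbital meets which empty one? The gap from the HOMO of partner A to the LUMO of partner B at B3LYP-D3(BJ)/def2-SVP, 4.1 eV, is smaller than the gap from the HOMO of partner B to the LUMO of partner A at B3LYP-D3(BJ)/def2-SVP, 6.3 eV. Two conventions are needed for what comes next: bond orders are Wiberg bond orders in the IAO basis and charges are IAO charges, at B3LYP-D3(BJ)/def2-SVP. Partner A has given up 0.14 e of charge at the transition state, and partner B has taken up 0.14 e of charge at the transition state. At one end of partner A the path opens with C4 with a charge of -0.38 e at the reactant end of the path and then has C4 with a charge of -0.28 e at the transition state. At the other end it opens with C1 with a charge of -0.39 e at the reactant end of the path and then has C1 with a charge of -0.29 e at the transition state.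

What does it cost to bring the partners into shape? The electronic distortion energy of partner A at B3LYP-D3(BJ)/def2-SVP in the gas phase, 7.1 kcal/mol, is smaller than that of partner B, 12.7 kcal/mol. Set against that stands an electronic interaction energy of -22.7 kcal/mol between the two distorted partners at the transition state at B3LYP-D3(BJ)/def2-SVP in the gas phase.

The look of the saddle point remains. It has a C4-C9 bond order of 0.27 at the transition state and a C1-C6 bond order of 0.23. Within the partners stand a C9-C6 bond order of 1.65, a C4-N5 bond order of 1.36 and an N5-C1 bond order of 1.38. C4-C9 has made 27% of its change in bond order, and C1-C6 has made 24% of its change in bond order. At the transition state, C4-C9 and C1-C6 are about equally far along. On average the two forming bonds stand at 25% of their change in bond order at the transition state. The blind forecast that the transition state would be early holds: the transition state is early.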